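Look with me at what sits on the reacting atoms in `CC[C:4]1=[CH:6][CH2:9][C:8](=O)[O:2][C@@H:7]1C>>CC/[C:4]([CH:6]=[CH2:9])=[CH:7]/C.O=[C:8]=[O:2]`: C4 bears an ethyl group, C7 bears a methyl group and a hydrogen, C6 bears one hydrogen, C9 is a methylene, and C8 carries the carbonyl oxygen. As drawn, from left to right, this step is a retro-hetero-Diels-Alder loss of carbon dioxide from a 3,6-dihydro-2-pyranone to a diene. What do you see on the left? A six-membered ring, which you can trace through C4, C6, C9, C8, O2 and C7 and back to C4. Its one carbon-carbon double bond joins C4 and C6. The ester group spans C8 and O2, with O2 in the ring and the other oxygen outside it, on C8. C9 stands between C6 and C8, and C7, the one stereocentre, stands between O2 and C4.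

Which bonds change? Two ring bonds break: C9-C8 breaks, and C7-O2 breaks. Each of them ends at the ester group, so that unit leaves the ring. What becomes of the four carbons C9, C6, C4 and C7? C9-C6 rises to a double bond, C4-C7 rises to a double bond, and C6-C4 drops to a single bond. And the unit that leaves? O2-C8 rises to a double bond, and C8 departs with its two oxygens as carbon dioxide, `O=C=O`. The ring is gone: `CC/[C:4]([CH:6]=[CH2:9])=[CH:7]/C` is an open diene with a methylene end at C9, the methyl group and a hydrogen at its C7 end, and the ethyl group on C4. Does any hydrogen change atoms? No: C9 keeps two, and C6 and C7 keep one each.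

The geometries come from B3LYP-D3(BJ)/def2-SVP; the barriers, electronic energies in the gas phase, count from the reactant at its lowest located minimum. Between B3LYP/def2-SVP and B3LYP-D3(BJ)/def2-SVP this step's barrier moves by -1.1 kcal/mol: from 45.0 kcal/mol to 43.9 kcal/mol. That move has a median of -1.0 kcal/mol in its class (476 steps computed alike) and runs from -1.7 kcal/mol to -0.1 kcal/mol in eight of ten: this step lies inside that span. A next step of this class computed alike: its barrier at B3LYP/def2-SVP plus the class's median, give or take 0.9 kcal/mol, is what to expect at B3LYP-D3(BJ)/def2-SVP: it held in eight of ten or more of these steps. On this step itself 45.0 kcal/mol with the median added gives 44.0 kcal/mol, 0.1 kcal/mol from the 43.9 kcal/mol at B3LYP-D3(BJ)/def2-SVP: within that allowance.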